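A chemist handed this problem has the drawing and little else. The forecaster saw the two structures and was told which bonds change, and it saw no energy and no length from the calculation. The reaction as drawn is `c1(c[n:8]c2c(N[C@@H](CCCN)C)cc(OC)cc2c1)C.C[CH2:3][Br:5]>>[C@H](C)(Nc1c2c(cc(c1)OC)cc(c[n+:8]2[CH2:3]C)C)CCCN.[Br-:5]`. The step is a displacement of halide from an alkyl halide by a pyridine-type nitrogen. On the left stand two neutral molecules, and on the right stand a ring cation and a bromide ion. The substrate carries a methoxy group, a ring methyl group and an amino side chain ending in a primary amine. Its ring nitrogen N8 has no substituent on the left. In the bromoethane, C3 is the methylene carbon that holds Br5. N8-C3 forms and C3-Br5 breaks.

The forecaster reasoned that two neutral partners become an ion pair here and that nothing around them would shelter the new charges. It expected a real cost from that alone. It also expected the amino and methoxy groups to make N8 a better nucleophile. The large ring frame should spread the positive charge, and bromide should leave readily. Against this, the forecaster thought the methyl group on C3 and the amino group beside N8 would hinder the approach. It judged that a contact between the amino hydrogen and the departing bromide might give partial help. For the geometry, the forecaster pictured a carbon-bromine bond clearly stretched at the saddle point. It expected the forming bond to stay clearly longer than the final one, with the hindered approach keeping it from closing up. The forecaster concluded with one figure for the barrier and one length for each changing bond.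

The energies and structures were taken from a neural network potential, OrbMol v2. On the energies, the scale is gas-phase electronic energy, from the two partners' complex, unless said otherwise. The step comes out with a barrier of 37.0 kcal/mol. The blind forecast of 26.0 kcal/mol for the barrier ended up 11.0 kcal/mol too low. The path was followed from a single initial conformer.

Now the saddle point itself. The charges and the Wiberg bond orders were taken from GFN2-xTB. Between the two molecules, the substrate has given up charge at the saddle point, and the bromoethane has taken up charge at the saddle point. The bond orders give N8-C3 with a bond order of 0.43 at the saddle point and C3-Br5 with a bond order of 0.44.

Distances come next. The computed structures have N8-C3 measuring 1.49 Å at the path's product end and an N8-C3 distance of 1.94 Å in the transition structure. The forecast of 2.02 Å for N8-C3 came out 0.08 Å too long. The bond to bromine shows C3-Br5 measuring 1.96 Å in the path's first minimum and a C3-Br5 distance of 2.60 Å in the transition structure. The forecast of 2.52 Å for C3-Br5 proved 0.08 Å too short. The potential imitates ωB97M-V/def2-TZVPD.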